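`C[c:1]1[n:4][n:3][cH:11][n:7][n:2]1.[CH:10]#[CH:5]>>C[C@@:1]12[N:4]=[N:3][C@@H:11]([N:7]=[N:2]1)[CH:5]=[CH:10]2`

`C[c:1]1[n:4][n:3][cH:11][n:7][n:2]1.COB(OC)[C:10]#[CH:5]>>COB(OC)[C:10]1=[CH:5][C@@H:11]2[N:3]=[N:4][C@@:1]1(C)[N:2]=[N:7]2`

Taken from left to right as drawn, each of the two reactions is a Diels-Alder reaction of an azine with an alkyne.

The single change between the two structures is on C10: the hydrogen member carries a hydrogen atom there, the dimethoxyboryl member a dimethoxyboryl group, bonded through boron. On the left-hand side of each reaction stand two molecules: a six-membered ring of four nitrogen and two carbon atoms, with a methyl group on C1 and a hydrogen atom on C11, and an alkyne whose triple bond joins C10 and C5. On the right-hand side stands one bicyclic molecule, in which C1 and C11 are the bridgeheads, linked by three two-atom bridges: N4 and N3, N2 and N7, C5 and C10. Two new bonds form, C1-C10 and C11-C5. No connection between two atoms is lost in either reaction. C10-C5 drops from a triple to a double bond; C1-N2, C1-N4, N3-C11 and N7-C11 drop to single bonds; N2-N7 and N4-N3 rise to double bonds. The changed group stands directly on a reacting atom on both sides: on the left on C10 as an alkyne carbon bonded to C5, on the right on C10 as a carbon of the new ring, at one end of the new bond C1-C10 and next to C5, the atom of the other new bond.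

Structures are not part of the comparison: reactants and products are the gas-phase ones in both media; for both members the reaction energy is taken between the separate, relaxed molecules of the two sides, right-hand side less left-hand side; the reaction energies compared are electronic ones, from the single level B3LYP-D3(BJ)/def2-SVP; which member has the lower, that is the more negative, reaction energy is said only for differences above 1.0 kcal/mol.

The hydrogen member's reaction energy in the gas phase amounts to -41.8 kcal/mol, the dimethoxyboryl member's to -36.1 kcal/mol: a difference of 5.7 kcal/mol, and the hydrogen member lies lower.

The reaction energies in a conductor-like polarizable continuum model of acetonitrile are -37.9 kcal/mol (the hydrogen member) and -32.2 kcal/mol (the dimethoxyboryl member): a difference of 5.7 kcal/mol, and the hydrogen member lies lower.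

Run the dimethoxyboryl member's reaction forwards and the hydrogen member's backwards, on paper: the energy of that exchange is the dimethoxyboryl member's reaction energy less the hydrogen member's.

As the medium changes, the hydrogen member's reaction energy shifts by +3.9 kcal/mol, the dimethoxyboryl member's by +3.9 kcal/mol; the difference is +5.7 kcal/mol both times: unchanged to the tenth.

In this class, where 100 pairs of 84 reactions are counted, a pair's difference changes by a median of 0.4 kcal/mol, against 3.2 kcal/mol for a reaction energy alone, both as sizes; in eight pairs out of ten the change is 0.7 kcal/mol or less; a lower member is named in the gas phase in 82 pairs; in the conductor-like model of acetonitrile that member stays lower in 74, gives way in none, and the call is too close in 8; this pair was itself counted for the class.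

If a further pair from the class is to be judged, estimate the difference in the conductor-like model of acetonitrile by the one in the gas phase; eight times out of ten the two lie within 0.7 kcal/mol; of the 82 ranked pairs the ranking survives in 74; a difference changes by 0.4 kcal/mol in the median, a reaction energy on its own shifts by 3.2 kcal/mol: at least twice as much; agreement between the two settings is counted; the accuracy of the continuum model is a separate matter.

The rule holds exactly here: the difference is the same to the tenth at both settings; and the hydrogen member keeps the lower reaction energy from the gas phase to the conductor-like model of acetonitrile.

How often such an estimate holds was counted on some computed cases of the class; for further cases it may hold less often.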